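Let's begin with what you can read straight off the drawings. Here is the diene, `CC(C)(C)[C:2]1=[CH:8][CH:4]=[CH:1]C1`. Its ring has five atoms, and the four diene carbons run C2, C8, C4, C1. What stands on those carbons? C2 carries the tert-butyl group, while C8, C4 and C1 each carry one hydrogen. The fifth ring atom is a methylene carbon, and it links the two ends, C1 and C2. Now the partner, `N#C[C:9]#[CH:5]`, an alkyne with two different ends: C9 carries the cyano group and C5 carries one hydrogen.

How can these two molecules meet? Each alkyne carbon must find one end of the diene, and that gives you two ways. One is the ortho path, where C2 bonds to C9 and C1 bonds to C5: `CC(C)(C)[C:2]1=[CH:8][CH:4]=[CH:1]C1.N#C[C:9]#[CH:5]>>CC(C)(C)[C@:2]12C[C@H:1]([CH:4]=[CH:8]1)[CH:5]=[C:9]2C#N`. The cyano-bearing carbon ends up beside the carbon with the tert-butyl group. The other is the meta path, where C2 bonds to C5 and C1 bonds to C9: `CC(C)(C)[C:2]1=[CH:8][CH:4]=[CH:1]C1.N#C[C:9]#[CH:5]>>CC(C)(C)[C@@:2]12C[C@@H:1]([CH:4]=[CH:8]1)[C:9](C#N)=[CH:5]2`. Here the cyano-bearing carbon ends up joined to C1. Both paths form two new bonds, and the same diene and alkyne bonds change: C8-C4 rises to a double bond, C2-C8 and C4-C1 drop to single bonds, and C5-C9 drops from a triple to a double bond. At the transition state of either path, the reacting atoms form a ring of six atoms. The fork comes down to one question: which alkyne end meets which diene end?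

What would you guess from the drawings alone? The forecaster reasoned that the tert-butyl group would raise the electron density most at the opposite terminus, C1. It reasoned that the cyano group would leave C5 as the most electrophilic alkyne carbon. The forecaster argued that the best orbital match would then pair C1 with C5, the pairing of the ortho path. The forecaster judged that the penalty of placing the cyano group next to the tert-butyl group would be smaller than that electronic gain. The forecaster expected that the ortho path would have the lower barrier.

A word on the energies you are about to meet: unless something else is named, barriers are counted from the separated molecules and given in electronic energy, in the gas phase, at ωB97M-V/def2-TZVP//B3LYP-D3(BJ)/def2-SVP. The blind forecast that the ortho path would have the lower barrier does not hold: the barrier in electronic energy above the separated molecules at ωB97M-V/def2-TZVP//B3LYP-D3(BJ)/def2-SVP in the gas phase on the ortho path, 15.5 kcal/mol, and that on the meta path, 15.6 kcal/mol, are about the same.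

Now you can follow each path to its saddle point, and keep in mind that by bond order is meant the Wiberg bond order in the IAO basis, at B3LYP-D3(BJ)/def2-SVP. What does the ortho saddle point look like? The optimised structure has C2-C9 at 2.76 Å and C1-C5 at 2.00 Å at the ortho transition state. How far have these two bonds come? C2-C9 stands at 16% of its change in bond order, and C1-C5 stands at 44% of its change in bond order. Put in one line, at the ortho transition state, C2-C9 is less advanced than C1-C5.

Turn now to the meta path, where the saddle point shows C2-C5 at 2.15 Å and C1-C9 at 2.39 Å at the meta transition state. In the same terms, C2-C5 stands at 38% of its change in bond order, and C1-C9 stands at 25% of its change in bond order. Where do these two saddle points lie along their paths? The transition state is early in both paths.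

Back to the heights, then, with both paths counted from the same separated molecules: the barrier in electronic energy above the separated molecules at ωB97M-V/def2-TZVP//B3LYP-D3(BJ)/def2-SVP in the gas phase of the meta path and that of the ortho path lie 0.1 kcal/mol apart, which counts as about the same. What can you say about the two paths on that basis? The ortho path and the meta path lie too close to name a winner.

And what about the products? The reaction energy in electronic energy between the separate, relaxed molecules of the two sides at ωB97M-V/def2-TZVP//B3LYP-D3(BJ)/def2-SVP in the gas phase on the ortho path, -40.3 kcal/mol, and that on the meta path, -40.5 kcal/mol, are about the same.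

A second pair of barriers comes from the calculation that gave the geometries: the barrier in electronic energy above the separated molecules at B3LYP-D3(BJ)/def2-SVP in the gas phase on the ortho path, 8.3 kcal/mol, is lower than that on the meta path, 10.6 kcal/mol.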